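I start with what is drawn. The reactant is `C[C:2]1([CH:3](N)[CH:5]=O)C[CH2:1]1`. C2 is a quaternary ring carbon of a three-membered ring. It carries a methyl group, two ring methylenes, one of them C1, and the side-chain carbon C3. C3 bears an amino group, a hydrogen and the formyl carbon C5. The product is `C[C:2]1([CH:5]=O)C[CH2:1][CH:3]1N`. There the ring has four members, C3 is part of it, and the formyl group sits on C2.

Now I list the bonds. C2-C1 breaks. C3-C1 forms. C3-C5 breaks. C2-C5 forms. C2 and C3 stay bonded to each other throughout, and each hands a carbon substituent to the other. The reacting atoms C1, C2, C3 and C5 make up a ring of four atoms at the transition state.

What would one expect from the structures alone? The forecaster mistook the step for a swap of saturated carbons between saturated carbons, though the formyl carbon C5 is unsaturated, and reasoned that such a swap would have no easy route of orbital overlap. It reasoned that the pull toward the product should be weak, so the barrier should be large. The forecaster thought that the methyl group on C2 and the amino group on C3 would steady whatever character develops at those carbons, so it expected the barrier to stay below the worst case. The forecaster judged the three-membered ring bond C2-C1 to be the easiest to stretch, and it expected this cleavage to run ahead of the closure C3-C1, which should need C1 to swing across. The transition state was expected about midway in the overall progress. The forecaster concluded that such uneven progress should give a path in two stages through one transition state.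

Now I walk the path. I fix the conventions before anything else: barriers are counted from the minimum at the reactant end of the path; unless something else is named they are given in electronic energy, in the gas phase, at B3LYP-D3(BJ)/def2-SVP. For the bond measures, the charges are IAO charges and the bond orders are of Wiberg's kind, in the IAO basis.

I look at the formyl carbon and its two partners, C2 and C3, and then at the ring bond. In the calculation, 25% into the stretch of the path in which the bonds change, the electronic energy at B3LYP-D3(BJ)/def2-SVP in the gas phase stands at 58.7 kcal/mol above the minimum at the reactant end of the path; C2-C5 is 1.70 Å long (bond order 0.66), C3-C1 is 2.63 Å long (0.02), C2-C1 is 1.53 Å long (0.92), C3-C5 is 1.51 Å long (0.96).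

Which of the two formyl bonds moves in what sequence? Along the path C3-C5 lags behind C2-C5. I commit to that and go on.

Next question: where is the top? The calculation answers that the transition state lies at 66% of the stretch of the path in which the bonds change. The climb comes out as an 82.0 kcal/mol barrier in electronic energy above the minimum at the reactant end of the path at B3LYP-D3(BJ)/def2-SVP in the gas phase. A single-point check on the same geometry yields an 80.1 kcal/mol barrier in electronic energy above the minimum at the reactant end of the path at ωB97M-V/def2-TZVP//B3LYP-D3(BJ)/def2-SVP in the gas phase. On the height, the blind forecast of 52.0 kcal/mol for the barrier in electronic energy above the minimum at the reactant end of the path at B3LYP-D3(BJ)/def2-SVP in the gas phase came out 30.0 kcal/mol too low.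

Past the top I watch C1 between C2 and C3, and I watch what is left of the bond from C3 to the formyl carbon. The optimised path shows that 74% into the stretch of the path in which the bonds change, the electronic energy at B3LYP-D3(BJ)/def2-SVP in the gas phase stands at 79.0 kcal/mol above the minimum at the reactant end of the path; C2-C5 is 1.51 Å long (bond order 0.93), C3-C1 is 1.87 Å long (0.71), C2-C1 is 1.95 Å long (0.24), C3-C5 is 1.65 Å long (0.70).

I still want the old formyl bond placed against the ring bonds. Along the path C2-C1 changes before C3-C5. Likewise, along the path C3-C1 changes before C3-C5.

Three verdicts remain. As to the pair of bonds at C1, the blind forecast that C2-C1 would change before C3-C1 along the path stays open: the calculation does not settle it. The forecast that the transition state would be central holds: judged by how far the bond changes have come, the transition state is central. Regarding the form of the path, the forecast that the path would run in two stages holds: the path runs in two stages through a single transition state, with no minimum between them.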